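`CC(=O)[N-:9][N+:8](C)=[CH2:5].C[C:1]#[CH:6]>>CC(=O)[N:9]1[N:8](C)[CH2:5][CH:6]=[C:1]1C`

`CC(=O)[N-:9][N+:8](C)=[CH2:5].CS[C:1]#[CH:6]>>CS[C:1]1=[CH:6][CH2:5][N:8](C)[N:9]1C(C)=O`

One class holds both reactions shown: taken from left to right as drawn, either one is a 1,3-dipolar cycloaddition of an azomethine imine to an alkyne.

The single change between the two structures is the group on C1: the methyl member carries a methyl group there, and the methylthio member carries a methylthio group, attached through its sulfur atom. In each member, the left-hand side holds two separate molecules, the azomethine imine and a terminal alkyne. The azomethine imine has a double bond between C5 and N8, a positive formal charge on N8 and a negative formal charge on N9. The alkyne has a triple bond between C6 and C1. The right-hand side of each member holds one molecule, with a five-membered ring of N9, N8, C5, C6 and C1. Two bonds are new in it, C5-C6 and N9-C1, and these close the ring. No bond is gone. C5-N8 is a single bond on the right-hand side, C6-C1 is a double bond, and the formal charges are absent. The changed group sits directly on C1, an atom whose bonds change, on both sides: on the left-hand side at one end of the triple bond, and on the right-hand side on the ring carbon bonded to N9.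

Which member has the lower, that is the more negative, reaction energy is said only for differences above 1.0 kcal/mol; the reaction energies compared are electronic ones, for the gas phase; the same structures, those optimised at B3LYP-D3(BJ)/def2-SVP, are used at both levels; a reaction energy is, for both members, the difference between the separate, relaxed molecules of the two sides, left-hand side subtracted from right-hand side.

The methyl member's reaction energy at B3LYP-D3(BJ)/def2-SVP amounts to -64.1 kcal/mol, the methylthio member's to -63.7 kcal/mol: a difference of 0.4 kcal/mol, too close to call.

The methyl member has a reaction energy of -55.5 kcal/mol at B3LYP-D3(BJ)/def2-TZVP, the methylthio member one of -54.4 kcal/mol: the methyl member is lower in reaction energy by 1.1 kcal/mol.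

Run the methylthio member's reaction forwards and the methyl member's backwards, on paper: the energy of that exchange is the methylthio member's reaction energy less the methyl member's.

The step from B3LYP-D3(BJ)/def2-SVP to B3LYP-D3(BJ)/def2-TZVP changes the reaction energy of the methyl member by +8.6 kcal/mol and that of the methylthio member by +9.3 kcal/mol; the difference reads +0.4 kcal/mol at B3LYP-D3(BJ)/def2-SVP and +1.1 kcal/mol at B3LYP-D3(BJ)/def2-TZVP and so changes by 0.7 kcal/mol.

In this class, where 263 pairs of 257 reactions are counted, this change of level shifts a reaction energy by 9.1 kcal/mol and the difference within a pair by 0.4 kcal/mol, median sizes; in eight pairs out of ten the difference changes by at most 0.8 kcal/mol; of 197 pairs with a lower member at B3LYP-D3(BJ)/def2-SVP, that member is still the lower at B3LYP-D3(BJ)/def2-TZVP in 189, the other one in none, and the call is too close in 8; this pair is one of the pairs counted for the class.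

In the case of one more pair from this class, carry the difference at B3LYP-D3(BJ)/def2-SVP over unchanged; eight times out of ten the difference at B3LYP-D3(BJ)/def2-TZVP lies within 0.8 kcal/mol of that; the ranking is kept in 189 of 197 ranked pairs; single reaction energies are shifted at least twice as much, 9.1 kcal/mol against 0.4 kcal/mol in the median; what is measured is the change of level, not the error of either level.

In this pair the difference changes by 0.7 kcal/mol, within the rule's 0.8 kcal/mol; at B3LYP-D3(BJ)/def2-SVP no lower member can be named, while at B3LYP-D3(BJ)/def2-TZVP the methyl member lies lower.

How often such an estimate holds was counted on some computed cases of the class; for further cases it may hold less often.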